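How high is the barrier of `[N:9](CCC[CH2:1][Br:3])([C@H](C(N)=O)c1ccccc1)Cc1ccc(OCc2ccc(Cl)cc2)cc1>>O(Cc1ccc(cc1)Cl)c1ccc(cc1)C[N+:9]1([CH2:1]CCC1)[C@@H](c1ccccc1)C(N)=O.[Br-:3]`, and how long are N9-C1 and C1-Br3 at its transition state?

The forecaster reasoned that a neutral molecule would become a tight ion pair, with nothing in the gas phase to ease the new charges. It reasoned that this would be the main source of the barrier. It expected a late transition state because the carbon-bromine bond would have to stretch before the new bond and the attraction within the pair repaid the charge separation. The reaction is a cyclisation in which an amine drives out bromide from its own chain. The forecaster judged the primary carbon C1 to be unhindered. The forecaster thought that the ring closure would be easy in entropy and geometry. The forecaster assumed that the tether would keep the angle at C1 somewhat below linear. The amide and phenyl groups were thought to lower the nucleophilicity of N9 a little. The forecaster expected the amide hydrogens and nearby aromatic hydrogens to reach toward the departing bromide and stabilize it, and it reasoned that this would lower the barrier noticeably. It thought the polarizable aromatic rings would help too. It expected the intramolecular setting and the good leaving ability of bromide to help as well. The forecaster pictured a stretched carbon-bromine bond at that late transition state, and it expected a forming nitrogen-carbon bond that should be fairly advanced.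

The neural network potential OrbMol v2 yielded both geometries and energies. For the energies, counting starts at the path's first minimum, with gas-phase electronic energy. The ring closure has a barrier of 27.9 kcal/mol. The blind guess of 25.0 kcal/mol for the barrier proved 2.9 kcal/mol too low. Next comes a reaction energy of 9.2 kcal/mol, between the minima at either end, with the products still together as an ion pair. The path started from a single starting conformer.

The geometry is the second half of the answer. Wiberg bond orders were computed with GFN2-xTB. The bond to bromine opens this part, with a C1-Br3 length of 1.95 Å at the reactant end of the path. The computed geometry then has C1-Br3 of length 2.49 Å at the saddle point. The guess of 2.60 Å for C1-Br3 proved 0.11 Å too long. This bond also carries a C1-Br3 bond order of 0.56. The ring bond is next, with N9-C1 measuring 1.52 Å in the path's last minimum. The calculation sets against that an N9-C1 bond order of 0.32 at the saddle point, beside an N9-C1 distance of 2.07 Å in the transition structure. The guess of 2.05 Å for N9-C1 was 0.02 Å too short. Taken together, the bond orders and lengths put the transition state earlier than the forecaster expected. The potential imitates ωB97M-V/def2-TZVPD. The reaction energy is uphill only because nothing solvates the ions in the gas phase: in a polar solvent such a ring closure runs downhill, to the ammonium salt.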